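`C[C@H:6]1[CH:1]=[C:2](CC#N)[CH2:3][S:7]1(=O)=O`

A: C6 carries a methyl group and one hydrogen, and it is bonded to S7 and to the alkene carbon C1. C3, on the other side of S7, is a bare methylene. C2, the other alkene carbon, bears a cyanomethyl group, and S7 carries two doubly bonded oxygens. The step as drawn is `C[C@H:6]1[CH:1]=[C:2](CC#N)[CH2:3][S:7]1(=O)=O>>C/[CH:6]=[CH:1]\[C:2](CC#N)=[CH2:3].O=[S:7]=O`.

B: So the ring of the reactant has five members, with sulfur as its one heteroatom. What leaves it?

A: The right-hand side tells us. The sulfur goes off with both its oxygens as a free molecule, and the four ring carbons stay joined as an open chain.

B: Name the bonds.

A: C6-S7 and C3-S7 break. C6-C1 rises to a double bond, C2-C3 rises to a double bond, and C1-C2 drops to a single bond. The step drawn here, read from left to right, is a cheletropic loss of sulfur dioxide from a 3-sulfolene to a diene.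

B: The two bonds to sulfur differ, then. C6 bears the methyl group and is a stereocentre, and C3 has two hydrogens. What would someone holding only the drawings expect?

A: The forecaster reasoned that both bonds to sulfur would break in a single event with no intermediate, and it pictured one stage through one transition state. The forecaster argued that the methyl group on C6 should stabilise any partial positive or radical character in its stretching bond. The forecaster concluded that C6-S7 would change before C3-S7.

B: And where would the top of the path lie?

A: The forecaster assumed that the products would lie strongly downhill in electronic energy, and it reasoned that the transition state would therefore be early.

B: Was a height named too?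

A: The forecaster reasoned from two carbon-sulfur bonds to break and a very stable small molecule to gain, and it guessed a value for the barrier from these.

B: Then to the path itself. What are the terms of the count?

A: Unless something else is named, an energy here is an electronic energy at B3LYP-D3(BJ)/def2-SVP in the gas phase, and a barrier is counted from the minimum at the reactant end of the path. The bond orders are of Wiberg's kind, in the IAO basis and the charges are IAO charges.

B: What should we watch?

A: The atom to watch is S7, with its two bonds to carbon. For those two bonds, at 3% of the stretch of the path in which the bonds change the electronic energy at B3LYP-D3(BJ)/def2-SVP in the gas phase is 7.0 kcal/mol above the minimum at the reactant end of the path, with C6-S7 at 1.94 Å (bond order 0.67), C3-S7 at 1.86 Å (0.71).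

B: Now go to the top of the climb. Where does the transition state lie?

A: The transition state comes at 52% of the stretch of the path in which the bonds change. The blind forecast that the transition state would be early does not hold: judged by how far the bond changes have come, the transition state is central.

B: How high is it?

A: The climb to that saddle point comes out as a barrier in electronic energy above the minimum at the reactant end of the path at B3LYP-D3(BJ)/def2-SVP in the gas phase that comes to 23.6 kcal/mol. Beside it stands a barrier in electronic energy above the minimum at the reactant end of the path at ωB97M-V/def2-TZVP//B3LYP-D3(BJ)/def2-SVP in the gas phase that comes to 38.4 kcal/mol.

B: And the figure named from the structures alone?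

A: The blind forecast of 34.0 kcal/mol for the barrier in electronic energy above the minimum at the reactant end of the path at B3LYP-D3(BJ)/def2-SVP in the gas phase lies 10.4 kcal/mol over the calculated value.

B: Do the two bonds to sulfur change together or one after the other?

A: Each bond can be placed on the stretch by itself. C6-S7 is half changed at 42% of the stretch of the path in which the bonds change, and C3-S7 is half changed at 52% of that stretch. As to the sequence, the blind forecast that C6-S7 would change before C3-S7 along the path has the numbers leaning in its favour: they put C6-S7 ahead, though not by enough on every measure for a firm call.

B: And the shape of the whole path?

A: The forecast that the path would run in one stage holds: the path has a single stage.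

B: What is there to look at on the other side of the saddle point?

A: The same two bonds to S7, with their lengths and orders. At 76% of the stretch of the path in which the bonds change the electronic energy at B3LYP-D3(BJ)/def2-SVP in the gas phase is 18.2 kcal/mol above the minimum at the reactant end of the path, with C6-S7 at 2.72 Å (bond order 0.09), C3-S7 at 2.53 Å (0.16). At 76% of that stretch the path is not yet at its end: the energy there lies 14.8 kcal/mol above the minimum at the product end of the path. The step comes out with a reaction energy in electronic energy between the minima at the two ends of the path at B3LYP-D3(BJ)/def2-SVP in the gas phase that comes to 3.4 kcal/mol. At this level the step is uphill, so the forecaster's guess that the products would lie strongly downhill does not hold. On the same geometries the more reliable ωB97M-V/def2-TZVP gives this step a reaction energy of +15.7 kcal/mol.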